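`O=[C:2]=[C:7](Cl)Cl.CC(=O)N(C)C[C:8]#[CH:1]`

C7-C1 and C2-C8 are the two bonds you have to make here, and you can find all four atoms in this reaction as drawn: `O=[C:2]=[C:7](Cl)Cl.CC(=O)N(C)C[C:8]#[CH:1]>>CC(=O)N(C)C[C:8]1=[CH:1][C:7](Cl)(Cl)[C:2]1=O`. Let us take it apart. One partner is the same in all six members, `O=[C:2]=[C:7](Cl)Cl`: C2 carries the oxygen, C7 carries both chlorines. The other partner, in this member `CC(=O)N(C)C[C:8]#[CH:1]`, brings a triple bond whose terminal carbon is C1, with its hydrogen, and whose inner carbon is C8. Does anything have to break? No bond is lost as drawn. C7-C2 drops to a single bond, and C8-C1, a triple bond on the left of the arrow, stands as a double bond on the right. What comes out? Look at `CC(=O)N(C)CC1=CC(Cl)(Cl)C1=O`: a four-membered ring with a ketone carbonyl, two chlorines on the neighbouring carbon and one double bond, and a chain attached to that ring.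

What differs, then, from member to member? Only the chain on C8. Nothing changes at C1, C2 or C7 in any member, and each chain starts with one methylene on C8. Now read on along the chain and sort the members by the atom that comes next. In the acetyl(methyl)amino member that atom is a nitrogen. In the trimethylsiloxy member, `C#CCO[Si](C)(C)C`, the methoxycarbonyloxy member, `C#CCOC(=O)OC`, and the isopropoxy member, `C#CCOC(C)C`, it is an oxygen. In the methoxymethyl member, `C#CCCOC`, and the acetoxymethyl member, `C#CCCOC(C)=O`, it is a second methylene, with the oxygen one atom on. You can cut the six another way as well. The acetyl(methyl)amino, methoxycarbonyloxy and acetoxymethyl members carry a carbonyl inside the chain; the methoxymethyl, trimethylsiloxy and isopropoxy members carry none.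

That leaves three open questions. How high is the barrier in each member? Which quantity moves with it from member to member? And how do the two new bonds share the work at the transition state?

Before any energy, you need the footing: unless something else is named, an energy here is an electronic energy at ωB97M-V/def2-TZVP on geometries from B3LYP-D3(BJ)/def2-SVP in the gas phase and a barrier is counted from the separated molecules.

Now pair the members across your groups. Begin with a nitrogen on the methylene against a second methylene: the barrier in electronic energy above the separated molecules at ωB97M-V/def2-TZVP//B3LYP-D3(BJ)/def2-SVP in the gas phase for the methoxymethyl member, 19.5 kcal/mol, is higher than that for the acetyl(methyl)amino member, 17.3 kcal/mol. Next take two members that both have an oxygen on the methylene, one with a carbonyl in the chain and one with none: the barrier in electronic energy above the separated molecules at ωB97M-V/def2-TZVP//B3LYP-D3(BJ)/def2-SVP in the gas phase for the methoxycarbonyloxy member, 19.3 kcal/mol, is higher than that for the trimethylsiloxy member, 17.0 kcal/mol. The remaining pair crosses the groups as well: the barrier in electronic energy above the separated molecules at ωB97M-V/def2-TZVP//B3LYP-D3(BJ)/def2-SVP in the gas phase for the acetoxymethyl member, 16.7 kcal/mol, is lower than that for the isopropoxy member, 17.8 kcal/mol. Across all six you are looking at a range of 2.8 kcal/mol between the lowest and the highest value of the barrier in electronic energy above the separated molecules at ωB97M-V/def2-TZVP//B3LYP-D3(BJ)/def2-SVP in the gas phase in the series.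

What changes along with those barriers? Ask about one quantity at a time, and begin with the geometry: the two distances between the reacting atoms at the saddle point. Keep the same pairs. The optimised structures have C7-C1 at 2.71 Å and C2-C8 at 1.62 Å at the transition state of the acetyl(methyl)amino member, and beside it stands C7-C1 at 2.75 Å and C2-C8 at 1.71 Å at the transition state of the methoxymethyl member. In the second pair you find C7-C1 at 2.81 Å and C2-C8 at 1.73 Å at the transition state of the trimethylsiloxy member, along with C7-C1 at 2.81 Å and C2-C8 at 1.76 Å at the transition state of the methoxycarbonyloxy member. The third pair has C7-C1 at 2.74 Å and C2-C8 at 1.72 Å at the transition state of the acetoxymethyl member, and then C7-C1 at 2.82 Å and C2-C8 at 1.75 Å at the transition state of the isopropoxy member.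

Does the C7-C1 distance go along with the barrier in these six?

Among the six members, in four of the six pairs that differ in both, the lower barrier in electronic energy above the separated molecules at ωB97M-V/def2-TZVP//B3LYP-D3(BJ)/def2-SVP in the gas phase goes with the shorter C7-C1 distance at the transition state, in the other two with the longer: the two do not go one way together; in three further pairs the barrier differs though that distance does not.

Next you need bond orders, and bond orders are Wiberg bond orders in the IAO basis, at B3LYP-D3(BJ)/def2-SVP.

Which of the two new bonds has come further at the transition state? Ask it of one member from each of your groups. At the transition state of the acetyl(methyl)amino member, C7-C1 is less advanced than C2-C8, and at the transition state of the trimethylsiloxy member, C2-C8 is further along than C7-C1. At the transition state of the acetoxymethyl member, C2-C8 is further along than C7-C1.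

How evenly do the two change? The calculation answers with a synchronicity for each member, and you can keep your pairs once again: a synchronicity of 0.48 at the transition state of the acetyl(methyl)amino member next to a synchronicity of 0.44 at the transition state of the methoxymethyl member. The second pair brings a synchronicity of 0.40 at the transition state of the trimethylsiloxy member and a synchronicity of 0.42 at the transition state of the methoxycarbonyloxy member. The third brings a synchronicity of 0.44 at the transition state of the acetoxymethyl member and a synchronicity of 0.40 at the transition state of the isopropoxy member.

How far has the whole change come at the saddle point? Take the three members with a carbonyl in the chain. On average the two forming bonds stand at 44% of their change in bond order at the transition state of the acetyl(methyl)amino member, and the transition state of the acetyl(methyl)amino member is central. On average the two forming bonds stand at 32% of their change in bond order at the transition state of the methoxycarbonyloxy member, and the transition state of the methoxycarbonyloxy member is early. On average the two forming bonds stand at 35% of their change in bond order at the transition state of the acetoxymethyl member, and the transition state of the acetoxymethyl member is early.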